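Believe nothing yet, and read the groups off the drawing first: `C[C:8](=[O:10])[C:5](C1OCCO1)=[C:2]=[O:4].C[C:9]#[CH:3]>>C[c:8]1[o:10][cH:3][c:9](C)[c:2](=[O:4])[c:5]1C1OCCO1`. In the first partner, C8 carries a methyl group and a double bond to O10. C5 stands next to C8 and carries a dioxolane ring. C2 is the central ketene carbon, between C5 and O4. In the alkyne, C9 carries a methyl group and C3 carries a hydrogen. Two bonds form, O10-C3 and C2-C9. The product holds a new six-membered ring. In the drawing, O10-C8 drops to a single bond, C8-C5 rises to a double bond, C5-C2 drops to a single bond and C9-C3 drops from a triple to a double bond. The step drawn here, read from left to right, is a [4+2] cycloaddition of an alpha-oxoketene with an alkyne to a 4H-pyran-4-one.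

What might these groups promise before any calculation? The forecaster reasoned that C2 would be the most electrophilic site of its partner. It reasoned that O4 and the acetyl group should pull electron density away from C2. The forecaster thought that C9 would be the more nucleophilic alkyne carbon because its methyl group should donate into the triple bond, but that ranking is probably mistaken, since such donation makes the terminal carbon C3 the more nucleophilic one. The forecaster concluded that C2-C9 would change before O10-C3. It concluded that the second closure would follow continuously in one stage with no intermediate. The barrier should reflect both a sluggish alkyne and a very reactive ketene. The forecaster reasoned that the transition state would be central, since the step should be exothermic and the first bond should be only partly formed.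

Now to the test. The level is B3LYP-D3(BJ)/def2-SVP in the gas phase and the energies are given in electronic energy, unless something else is named; a barrier is counted from the complex of the two partners. By bond order is meant the Wiberg bond order in the IAO basis.

How far apart do O10 and C3, and C2 and C9, stand at a point on the climb? At 24% of the stretch of the path in which the bonds change the electronic energy at B3LYP-D3(BJ)/def2-SVP in the gas phase is 22.5 kcal/mol above the complex of the two partners, with O10-C3 at 2.26 Å (bond order 0.11), C2-C9 at 2.23 Å (0.21).

Where does the transition state lie? The transition state comes at 35% of the stretch of the path in which the bonds change. The blind forecast that the transition state would be central does not hold: the two forming bonds have made 26% of their change in bond order at the transition state, on average: by that measure (under 40% early, over 60% late) it is early; where it lies on the way, in per cent of the stretch, is another measure.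

How high is that saddle? One calculation puts it at a barrier of 30.4 kcal/mol in electronic energy above the complex of the two partners at ωB97M-V/def2-TZVP//B3LYP-D3(BJ)/def2-SVP in the gas phase. The path's own figure is a barrier of 24.2 kcal/mol in electronic energy above the complex of the two partners at B3LYP-D3(BJ)/def2-SVP in the gas phase. The blind forecast of 23.0 kcal/mol for the barrier in electronic energy above the complex of the two partners at B3LYP-D3(BJ)/def2-SVP in the gas phase came out 1.2 kcal/mol too low, which counts as a hit.

Does C2-C9 change before O10-C3? The blind forecast that C2-C9 would change before O10-C3 along the path has the numbers leaning for it: they put C2-C9 ahead, though not by enough on every measure for a firm call.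

And how many stages does the path have? The forecast that the path would run in one stage holds: along the path the bonds change in one stage.

What do O10-C3 and C2-C9 look like beyond the saddle? At 48% of the stretch of the path in which the bonds change the electronic energy at B3LYP-D3(BJ)/def2-SVP in the gas phase is 20.6 kcal/mol above the complex of the two partners, with O10-C3 at 2.05 Å (bond order 0.39), C2-C9 at 1.89 Å (0.56). The point at 48% of that stretch is not the path's end: its energy stands 75.6 kcal/mol above the minimum at the product end of the path. The step comes with a -55.0 kcal/mol reaction energy in electronic energy between the minima at the two ends of the path at B3LYP-D3(BJ)/def2-SVP in the gas phase.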